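`[H]/N=[CH:4]\[CH:1](O)/[N:7]=[N:3]/C`

A ring of four atoms, C1, C4, N3 and N7, is where the bonds change at the saddle point of this step, `[H]/N=[CH:4]\[CH:1](O)/[N:7]=[N:3]/C>>[H]/N=[CH:4]\[N:3](C)/[N:7]=[CH:1]/O`. The class of this step gathers steps that start from one molecule, drawn from a public data set and recomputed at one level, in each of which, as here, a carbon-nitrogen bond forms, a carbon-carbon bond breaks, a carbon-nitrogen single bond becomes a double bond and a nitrogen-nitrogen double bond becomes a single bond. Membership goes by the changing bonds and by which of them share an atom, not by what else the molecule bears; the largest member has 10 non-hydrogen atoms.

The reactant is an open chain with no ring as drawn, and every atom in it is drawn neutral. At one end of the chain stands an imine unit: C4 bears one hydrogen and a double bond to a nitrogen that carries a hydrogen of its own. A single bond joins C4 to C1. C1 is a saturated carbon that carries a hydroxyl group and one hydrogen, and its fourth bond goes to N7. N7 bears no substituent and is joined by a double bond to N3, and N3 carries the methyl group at the far end of the chain. Of the four reacting atoms, the two carbons are neighbours and the two nitrogens are neighbours, with C1 and N7 linking the pairs. C1-C4 breaks and C4-N3 forms. C1-N7 rises to a double bond and N7-N3 drops to a single bond. New in the product is a nitrogen with three single bonds: N3 now bears the methyl group, C4 and N7. C1 now bears its hydroxyl group and its hydrogen on a double bond to N7.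

The two barriers are taken from the minimum at the reactant end of the path; one level serves throughout, B3LYP-D3(BJ)/def2-SVP, for geometries and harmonic frequencies too; free energies are for an ideal gas at 1 atm, 298.15 K; in this class one molecule passes through the saddle point. A Gibbs free energy of activation adds to the electronic barrier the changes in zero-point energy, thermal enthalpy and, times minus the temperature, entropy. In free energy the barrier of this step reads 61.4 kcal/mol, in electronic energy 63.7 kcal/mol: they differ by the correction, -2.3 kcal/mol. 31 of this class's steps give a median correction of -1.6 kcal/mol; their middle four fifths span -2.7 kcal/mol to -0.6 kcal/mol; the step told here lies inside that range. Taking 1.6 kcal/mol off the electronic barrier of each of these steps gave the one in free energy to within 1.1 kcal/mol in at least four cases in five: the margin to keep. Tried on this step: 63.7 kcal/mol with 1.6 kcal/mol taken off comes to 62.1 kcal/mol; the calculation gives 61.4 kcal/mol: 0.7 kcal/mol off, inside the margin.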